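Which bonds have to be made and broken in `F/[CH:7]=[CH:8]/[CH:6]=[CH2:3].NC(=O)[CH:2]=[CH2:4]>>NC(=O)[C@@H:2]1[C@@H:7](F)[CH:8]=[CH:6][CH2:3][CH2:4]1`, and what does each reacting atom carry?

As drawn, from left to right, this step is a Diels-Alder reaction. Two new bonds have to be made, C3-C4 and C7-C2, and each joins a carbon of one molecule to a carbon of the other. No bond breaks outright: the other four changes are changes of order. C3-C6 drops to a single bond, C8-C7 drops to a single bond, and C4-C2 drops to a single bond, while C6-C8 rises to a double bond.

Now the two partners. The diene is `[CH2:3]=[CH:6]/[CH:8]=[CH:7]/F`, a chain of four carbons in the sequence C7, C8, C6, C3, with double bonds at C8-C7 and C3-C6 on either side of C6-C8. C3 is a methylene end bearing two hydrogens. C7, the other end, bears one hydrogen and the fluorine, and the fluorine is drawn trans to C6 across its double bond. C8 and C6, the inner carbons, bear one hydrogen each. The second molecule is `[CH2:4]=[CH:2]C(N)=O`, acrylamide, with its double bond between C2 and C4. C4 is a methylene end bearing two hydrogens. C2 bears one hydrogen and the carboxamide group, whose carbon, oxygen and nitrogen stand outside the bonds that change.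

The product `NC(=O)[C@H:2]1[CH2:4][CH2:3][CH:6]=[CH:8][C@@H:7]1F` holds a new six-membered ring of C2, C7, C8, C6, C3 and C4, with its one double bond at C6-C8. The fluorine on C7 and the carboxamide group on C2 now stand on neighbouring ring carbons, both stereocentres as drawn, and C3 and C4 are methylene groups. In the calculation the transition state is exo, with the amide carbonyl group s-cis to the C4-C2 double bond, and at that saddle point the reacting atoms form a ring of six atoms.

Barriers from the separated molecules, in electronic energy, in the gas phase, on geometries optimised at B3LYP-D3(BJ)/def2-SVP. From B3LYP-D3(BJ)/def2-SVP to B3LYP-D3(BJ)/def2-TZVP this step's barrier goes from 9.0 kcal/mol to 13.2 kcal/mol: by +4.2 kcal/mol. That move has a median of +4.1 kcal/mol in its class (3,831 steps computed alike) and runs from +3.3 kcal/mol to +5.1 kcal/mol in eight of ten: this step lies inside that span. The barrier at B3LYP-D3(BJ)/def2-SVP with the class's median added came within 1.0 kcal/mol of the barrier at B3LYP-D3(BJ)/def2-TZVP in eight of ten or more of these steps: allow for as much on a next step of the class. Tried on this step: 13.1 kcal/mol expected, 13.2 kcal/mol found at B3LYP-D3(BJ)/def2-TZVP: off by 0.1 kcal/mol, inside the allowance.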